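Read the reaction as drawn, and look at what sits on and next to its reacting atoms: `C[C:10](=[O:9])[C:2](C1OCCO1)=[C:1]=[O:3].C1C[C:6](=[O:4])C1>>C[C:10]1=[C:2](C2OCCO2)[C:1](=[O:3])[O:4][C:6]2(CCC2)[O:9]1`. As drawn, from left to right, this step is a [4+2] cycloaddition of an alpha-oxoketene with a carbonyl compound to a 1,3-dioxin-4-one.

What does the left-hand molecule carry? It is a ketene, with C1 bound to O3 and doubly bound to C2. C2 has two other neighbours. One is a dioxolane ring, a five-membered ring with two oxygen atoms, attached through the carbon that stands between those oxygens. That ring is a cyclic acetal, and none of its bonds changes in the step as drawn. The other neighbour of C2 is C10, the carbonyl carbon of an acetyl group: C10 carries a methyl group and is doubly bound to O9. So the chain O9, C10, C2, C1 runs through four reacting atoms, with the acetyl oxygen O9 at one end and the ketene carbon C1 at the other.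

And the right-hand molecule? It is cyclobutanone, a four-membered ring of carbon atoms with one carbonyl group. C6 is the carbonyl carbon and O4 its oxygen. C6 bears no hydrogen, and its two other neighbours are the methylene groups of the ring.

Which bonds must change? Two bonds form, and both join the two molecules: O9-C6 is one new bond and C1-O4 is the other. No atom is lost, and the product holds every atom of both partners. The drawn double bonds shift. O9-C10 drops to a single bond, C2-C1 drops to a single bond, and C6-O4 drops to a single bond. C10-C2 rises to a double bond. O3 stays on C1, which is a carbonyl carbon in the product.

What do you have on the right of the arrow? A six-membered ring runs through C10, C2, C1, O4, C6 and O9. C10 keeps its methyl group and C2 keeps the dioxolane ring, one on each end of the new double bond. C6 now carries O4 and O9 and stays in the four-membered ring, so it is a spiro carbon shared by both rings.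

At B3LYP-D3(BJ)/def2-SVP in the gas phase: electronic energies, counted from the complex of the two partners; a bond's progress is the share made of its change in Wiberg bond order between the path's two ends. This step's barrier is 12.8 kcal/mol and its reaction energy -17.2 kcal/mol. The saddle point has O9-C6 at 2.19 Å (bond order 0.16) and C1-O4 at 1.95 Å (bond order 0.30). At the saddle point the two forming bonds have come 23% of their way on the mean; its class, 91 steps computed alike, has a median of 24%, with eight of ten from 21% to 31%: this step lies inside that span. Cut in two at their median reaction energy, -23.1 kcal/mol, these steps part so: the more downhill half has its saddle points at a median of 23%, the other half at 27%: in this class the bonds have come less far at the saddle points of the more downhill steps; this step is of the less downhill half. Its class beside two others computed alike, in the order of their median reaction energies; each gives that median and the median of how far the bonds have come at the saddle points: 248 steps of the kind a 1,3-dipolar cycloaddition of a diazo compound to an alkyne: -44.2 kcal/mol, 26%; this step's own class, 91 steps: -23.1 kcal/mol, 24%; 44 steps of the kind a loss of carbon dioxide from a 1,3,4-oxadiazol-2(3H)-one to a nitrile imine: +37.1 kcal/mol, 70%. Eight of ten or more of the steps of this step's class keep within 7 points of its median; allow for as much on a next step of the class; less far the more downhill that next step is.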